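Start with what the drawings alone allow. One partner, `[CH:1]#[N+:8][NH-:6]`, is a chain of three heavy atoms: C1 carries one hydrogen and is drawn with a triple bond to N8, which has a formal positive charge; N8 is joined to N6, which carries one hydrogen and a formal negative charge. The other partner, `C[Si](C)(C)[C:7]#[CH:5]`, is an alkyne. Its carbon C7 bears the trimethylsilyl group, and its carbon C5 bears a hydrogen. The product, `C[Si](C)(C)[c:7]1[cH:1][n:8][nH:6][cH:5]1`, is a ring of five atoms as drawn, with the silyl group still on C7, and C7 standing between C1 and C5.

From these drawings the bookkeeping can be done by hand. C1-C7 forms. N6-C5 forms. These two new bonds join the ends of the three-atom chain to the two alkyne carbons, so a ring closes. The triple bonds drawn in the partners are no longer triple in the product.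

What the drawings leave open is where a sceptic has to begin. Where on the path does the transition state lie? How long are the two new bonds there, and is one of them further along than the other? How high is the climb? And does the path pass through any resting place between the partners and the ring?

Two conventions have to be fixed, or the numbers mean nothing. For the energies, the level is B3LYP-D3(BJ)/def2-SVP in the gas phase and the energies are given in electronic energy, unless something else is named; a barrier is counted from the complex of the two partners. For the bonds, bond orders are Wiberg bond orders in the IAO basis.

The place of the summit comes next: the transition state lies at 24% of the stretch of the path in which the bonds change. What there is to look at in the molecule at that place is the pair of gaps between the chain ends and the alkyne carbons. In the calculation, 24% into the stretch of the path in which the bonds change, the electronic energy at B3LYP-D3(BJ)/def2-SVP in the gas phase stands at 11.9 kcal/mol above the complex of the two partners; C1-C7 is 2.39 Å long (bond order 0.23), N6-C5 is 2.33 Å long (0.23). On the question of which of the two has come further, at the transition state, N6-C5 and C1-C7 are about equally far along. As for the character of this saddle point, judged by how far the bond changes have come, the transition state is early.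

Now the height. The optimised structures yield a barrier in electronic energy above the complex of the two partners at B3LYP-D3(BJ)/def2-SVP in the gas phase that comes to 11.9 kcal/mol. A careful reader asks what a second method makes of the same geometries, and the reply is a barrier in electronic energy above the complex of the two partners at ωB97M-V/def2-TZVP//B3LYP-D3(BJ)/def2-SVP in the gas phase that comes to 12.4 kcal/mol.

Is there a stop on the way to the ring? Computed along the whole course, the path runs in one stage.

What remains is the product end, where the things to inspect are again the same two distances, their bond orders, and the energy relative to the starting complex. Close to the end of the course, 97% into the stretch of the path in which the bonds change, the electronic energy at B3LYP-D3(BJ)/def2-SVP in the gas phase stands at 82.7 kcal/mol below the complex of the two partners; C1-C7 is 1.50 Å long (bond order 1.21), N6-C5 is 1.46 Å long (1.18).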